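A: The opening thought comes straight off the drawing: `C(CC[N:3]1CCC[C@H]1c1nc2c(n1C)cccc2)[CH2:8][Br:5]>>c12ccccc2n(c([C@@H]2CCC[N+:3]32[CH2:8]CCC3)n1)C.[Br-:5]`.

B: What kind of step is it?

A: The reaction is a cyclisation in which an amine expels bromide from its own chain.

B: And the forecaster's picture of it?

A: The forecaster reasoned that the lone pair of N3 would attack C8 from the back and expel bromide. It reasoned that two neutral groups would become an ion pair in the gas phase. It thought the separating charge would have to be paid for within the structure. The forecaster concluded that the transition state would be fairly late and strongly polar.

B: What should ease the barrier?

A: The forecaster argued that the trialkyl nitrogen would be a good donor. It expected bromide to be a good leaving group and C8 to be an open primary carbon. The tether was thought to remove the cost of approach.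

B: And what should oppose it?

A: The forecaster reasoned that the short tether would prevent a perfectly linear arrangement of nitrogen, carbon and bromine. It judged that the substituted ring carbon beside N3 and the mildly withdrawing heteroaryl group would also work against the closure.

B: Where did those pulls leave the geometry?

A: The forecaster guessed a figure for the barrier from them. It expected the charge separation to stretch C8-Br5 well beyond its normal length. It expected N3-C8 to be clearly longer than the final bond and fairly advanced.

B: Now the calculation. What stands behind its numbers?

A: Energies and geometries were obtained with OrbMol v2, a neural network potential. The measure is gas-phase electronic energy, from the minimum at the start of the path.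

B: How high is the climb?

A: The computation returns a 23.8 kcal/mol barrier. The blind forecast of 23.0 kcal/mol for the barrier lay 0.8 kcal/mol too low. The step also carries a 3.7 kcal/mol reaction energy between the path's two minima, where the products lie together as an ion pair. The path was traced from one initial conformer.

B: How far have the two bonds changed at the transition state?

A: Bond orders are Wiberg values, computed with GFN2-xTB. The computed structure shows an N3-C8 bond order of 0.32 in the transition structure and a C8-Br5 bond order of 0.57.

B: And the length of C8-Br5?

A: The computed geometries give C8-Br5 measuring 1.95 Å at the reactant end of the path, then C8-Br5 measuring 2.46 Å in the transition state. The forecast of 2.50 Å for C8-Br5 came out 0.04 Å too long.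

B: Last, N3-C8?

A: For this bond the structures show an N3-C8 length of 1.51 Å at the product end, beside N3-C8 of length 2.03 Å in the transition state. The forecast of 2.05 Å for N3-C8 ended up 0.02 Å too long. The potential stands in for ωB97M-V in def2-TZVPD. The uphill reaction energy belongs to the gas phase. A polar solvent stabilises the ammonium and bromide ions, and there such a ring closure runs downhill.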